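`CC[C:5]([CH:7]=[CH2:9])=[CH2:2].O=C[C:8](Br)=[CH2:4]`

Six atoms make up the ring in which the bonds change: C2, C5, C7 and C9 of the diene `[CH2:9]=[CH:7][C:5](=[CH2:2])CC`, and C4 and C8 of the alkene `[CH2:4]=[C:8](Br)C=O`. Read around the ring, they run C2, C5, C7, C9, C4, C8 and back to C2. With labels on the reacting atoms, the two molecules are `CC[C:5]([CH:7]=[CH2:9])=[CH2:2]` and `O=C[C:8](Br)=[CH2:4]`. In the diene, C2 and C9 are the two methylene ends, C7 carries one hydrogen, and C5 carries an ethyl group, the only substituent on the chain of four carbons. In the alkene, C4 is a methylene end, and C8 carries a bromine atom and a formyl group, so both groups stand on one alkene carbon.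

Two new carbon-carbon bonds form, C9-C4 and C2-C8, in a single reaction step. The first joins two methylene ends; the second joins a methylene end to the carbon that bears bromine and the formyl group. In the same step C7-C5 rises to a double bond, while C9-C7, C5-C2 and C4-C8 each drops to a single bond. The shape at the transition state is exo, with the formyl group's carbonyl s-cis to the reacting C4-C8 double bond.

The product is the cyclohexene `CCC1=CCC[C@](Br)(C=O)C1`, drawn with labels as `CC[C:5]1=[CH:7][CH2:9][CH2:4][C@:8](Br)(C=O)[CH2:2]1`. Its ring double bond lies between C5 and C7, and the ethyl group stays on C5. C7 keeps its one hydrogen. The bromine atom and the formyl group both stay on C8, a ring carbon drawn as a stereocentre. C2 is now a ring methylene standing between C5 and C8, and the adjacent methylenes C9 and C4 link C7 to C8 along the other side of the ring.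

39 reactions that we have computed ourselves make up a card of this reaction's class: each, as drawn, a Diels-Alder reaction, each with a path that joins its two ends; all of them are computed here along the path that puts the dienophile's carbonyl, cyano or nitro group exo (away from the diene's inner carbons) and places the carbon that bears it 1,3 to the diene's substituted carbon on the new ring, and pair a 2-substituted open-chain diene with a 1,1-disubstituted alkene. At ωB97M-V/def2-TZVP//B3LYP-D3(BJ)/def2-SVP in the gas phase, all energies are electronic; a barrier counts from the separated molecules. The card's median barrier is 17.6 kcal/mol, and eight of ten of its barriers lie between 15.8 kcal/mol and 18.5 kcal/mol. How far such an estimate carries, the members show: left out in turn and given the median of the others, they are missed by 1.0 kcal/mol on the mean; for 90% of them the estimate lies within two kcal/mol. The card's estimate for this reaction, made without it, comes to 17.6 kcal/mol. Its calculated barrier is 16.2 kcal/mol. This barrier lies inside the span in which eight of ten of the card's barriers lie. The estimate missed by 1.4 kcal/mol, too high; that is about as large as the card's mean error of 1.0 kcal/mol. At the saddle point, C9-C4 measures 1.99 Å to 2.11 Å in eight of ten of the card's reactions, 2.05 Å by the card's estimate and 2.02 Å in the calculation; C2-C8 measures 2.45 Å to 2.64 Å in eight of ten of the card's reactions, 2.53 Å by the card's estimate and 2.62 Å in the calculation. By how far its bonds have changed, this is an early transition state.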